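What sits on the reacting atoms? The step as drawn is `FC(F)(F)O[C:8](=[CH2:3])[CH2:4][CH2:5][C:6](OC(F)(F)F)=[CH2:7]>>FC(F)(F)O[C:8]([CH2:3][CH2:7][C:6](OC(F)(F)F)=[CH2:5])=[CH2:4]`. A trifluoromethoxy group stands on C8 and another on C6. C3 and C7 are terminal methylene carbons, and C4 and C5 are the two methylene carbons joined to each other. Which bonds must change? C4-C5 breaks and C3-C7 forms. C3-C8 drops to a single bond, C6-C7 drops to a single bond, C8-C4 rises to a double bond, and C5-C6 rises to a double bond.

The step drawn here, read from left to right, is a Cope rearrangement. The molecules on the two sides of this step are the same, though atoms have changed places: the step is degenerate.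

What shape does the saddle point take? The six reacting atoms form a ring, and that ring is a boat.

What might one foresee from this? The forecaster reasoned that the same group on C8 and C6 would make both ends one molecule, and it expected the energy to return to the same minimum. For the barrier, the forecaster started from a parent chair barrier. It pictured odd-electron character on C8 and C6 at the saddle point. The forecaster reasoned that each oxygen would donate lone-pair density there and should lower the barrier. The forecaster thought the trifluoromethyl groups would withdraw much of that density, so the lowering should stay slight. The forecaster argued that the boat would add a penalty over the chair.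

Before any energy, a sceptic asks what kind of energy it is and where the count begins. The setting, unless another is named: electronic energy, ωB97M-V/def2-TZVP//B3LYP-D3(BJ)/def2-SVP, the gas phase, with a barrier measured from the reactant at its lowest located minimum.

How high is the saddle point? The calculation arrives at a 46.3 kcal/mol barrier above the reactant at its lowest located minimum, in electronic energy at ωB97M-V/def2-TZVP//B3LYP-D3(BJ)/def2-SVP in the gas phase. The blind forecast of 35.0 kcal/mol for the barrier in electronic energy above the reactant at its lowest located minimum at ωB97M-V/def2-TZVP//B3LYP-D3(BJ)/def2-SVP in the gas phase proved 11.3 kcal/mol too low.

Does that number depend on the starting point of the count? A second zero gives the same saddle point a 44.9 kcal/mol barrier above the minimum at the reactant end of the path, in electronic energy at ωB97M-V/def2-TZVP//B3LYP-D3(BJ)/def2-SVP in the gas phase.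

And does it depend on the method? On the geometries optimised at B3LYP-D3(BJ)/def2-SVP, the saddle point's and those of the minima on both sides, the barrier in electronic energy above the reactant at its lowest located minimum in the gas phase comes to 40.1 kcal/mol at B3LYP-D3(BJ)/def2-SVP, 42.2 kcal/mol at B3LYP/6-31G(d), 44.7 kcal/mol at M06-2X/def2-TZVP, 46.4 kcal/mol at ωB97X-D/def2-TZVP and 46.3 kcal/mol at ωB97M-V/def2-TZVP. What does each method move, set against the level of the geometry? Set against B3LYP-D3(BJ)/def2-SVP, B3LYP/6-31G(d)//B3LYP-D3(BJ)/def2-SVP raises the barrier, counted from the reactant at its lowest located minimum, by 2.1 kcal/mol; both barriers are in electronic energy in the gas phase. The next comparison runs the same way: set against B3LYP-D3(BJ)/def2-SVP, M06-2X/def2-TZVP//B3LYP-D3(BJ)/def2-SVP raises the barrier, counted from the reactant at its lowest located minimum, by 4.6 kcal/mol; both barriers are in electronic energy in the gas phase. One more such comparison remains: set against B3LYP-D3(BJ)/def2-SVP, ωB97X-D/def2-TZVP//B3LYP-D3(BJ)/def2-SVP raises the barrier, counted from the reactant at its lowest located minimum, by 6.3 kcal/mol; both barriers are in electronic energy in the gas phase.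

Does a surrounding continuum disturb the count? At B3LYP-D3(BJ)/def2-SVP, in electronic energy, a conductor-like polarizable continuum model of toluene in place of the gas phase moves the barrier, counted from the reactant at its lowest located minimum, by 0.5 kcal/mol: the two values count as about the same. A second continuum can be tried: at B3LYP-D3(BJ)/def2-SVP, in electronic energy, the SMD (solvation model based on density) continuum model of toluene in place of the gas phase moves the barrier, counted from the reactant at its lowest located minimum, by 0.1 kcal/mol: the two values count as about the same. A third remains: at B3LYP-D3(BJ)/def2-SVP, in electronic energy, the SMD (solvation model based on density) continuum model of acetonitrile in place of the gas phase moves the barrier, counted from the reactant at its lowest located minimum, by 0.8 kcal/mol: the two values count as about the same.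

Where does the step lead? This step has a 0.0 kcal/mol reaction energy between the reactant and the product, each at its lowest located minimum, in electronic energy at ωB97M-V/def2-TZVP//B3LYP-D3(BJ)/def2-SVP in the gas phase. It also has a 0.1 kcal/mol reaction energy between the minima at the two ends of the path, in electronic energy at ωB97M-V/def2-TZVP//B3LYP-D3(BJ)/def2-SVP in the gas phase. It has as well a 0.0 kcal/mol reaction energy between the minima at the two ends of the path, in electronic energy at B3LYP-D3(BJ)/def2-SVP in the gas phase. The blind forecast of 0.0 kcal/mol for the reaction energy in electronic energy between the reactant and the product, each at its lowest located minimum at ωB97M-V/def2-TZVP//B3LYP-D3(BJ)/def2-SVP in the gas phase proved exactly right, which counts as a hit.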